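We begin with what stands on the board, `C[N-:4][N+:3]#[C:6]C(F)(F)F.Fc1ccccc1C[C:7]#[CH:2]>>C[n:4]1[n:3][c:6](C(F)(F)F)[c:7](Cc2ccccc2F)[cH:2]1`. On the nitrile imine `C[N-:4][N+:3]#[C:6]C(F)(F)F`, C6 carries the trifluoromethyl group and N4 carries the methyl group, with N3 between them. On the alkyne `[CH:2]#[C:7]Cc1ccccc1F`, C7 carries a methylene group joined to a fluorinated benzene ring, and C2 carries a hydrogen. We draw the new bonds in: C6-C7 forms, and N4-C2 forms. In the product `C[n:4]1[cH:2][c:7](Cc2ccccc2F)[c:6](C(F)(F)F)[n:3]1`, the two carbon substituents stand on neighbouring ring atoms, C6 and C7.

As drawn, from left to right, this step is a 1,3-dipolar cycloaddition of a nitrile imine to an alkyne.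

Let us follow a forecaster who saw these structures and no number. The forecaster reasoned that pairing C6 with the substituted carbon C7 would be electronically unfavourable. It reasoned that the trifluoromethyl and benzyl groups would have to approach each other. A barrier above that of the opposite pairing was therefore expected. The forecaster thought the nitrile imine would be reactive and cheap to distort. The alkyne should need only mild bending. Those two points should keep the barrier in check. For the far end of the path, the forecaster reasoned that one pi bond of the alkyne and one of the two pi bonds of the nitrile imine would become two new sigma bonds in the ring. It expected the charges of the nitrile imine to be neutralised. The step was expected to run downhill.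

Now we need an energy scale. Unless something else is named, an energy here is an electronic energy at ωB97M-V/def2-TZVP on geometries from B3LYP-D3(BJ)/def2-SVP in the gas phase and a barrier is counted from the complex of the two partners. For the climb itself, the calculation gives a 14.9 kcal/mol barrier above the complex of the two partners, in electronic energy at ωB97M-V/def2-TZVP//B3LYP-D3(BJ)/def2-SVP in the gas phase. The blind forecast of 14.0 kcal/mol for the barrier in electronic energy above the complex of the two partners at ωB97M-V/def2-TZVP//B3LYP-D3(BJ)/def2-SVP in the gas phase lies 0.9 kcal/mol under the calculated value and counts as a hit.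

Next we ask what other levels make of the same structures. With the saddle point and the minima on both sides kept as optimised at B3LYP-D3(BJ)/def2-SVP, the barrier in electronic energy above the complex of the two partners in the gas phase comes to 13.2 kcal/mol at B3LYP-D3(BJ)/def2-SVP, 16.3 kcal/mol at M06-2X/def2-TZVP, 15.7 kcal/mol at ωB97X-D/def2-SVP, 17.3 kcal/mol at ωB97X-D/def2-TZVP and 14.9 kcal/mol at ωB97M-V/def2-TZVP. We write each shift against the geometry's own level on the board in turn. Going from B3LYP-D3(BJ)/def2-SVP to M06-2X/def2-TZVP//B3LYP-D3(BJ)/def2-SVP, in electronic energy in the gas phase, raises the barrier, counted from the complex of the two partners, by 3.1 kcal/mol. On the next line, going from B3LYP-D3(BJ)/def2-SVP to ωB97X-D/def2-SVP//B3LYP-D3(BJ)/def2-SVP, in electronic energy in the gas phase, raises the barrier, counted from the complex of the two partners, by 2.5 kcal/mol. And on the line below it, going from B3LYP-D3(BJ)/def2-SVP to ωB97X-D/def2-TZVP//B3LYP-D3(BJ)/def2-SVP, in electronic energy in the gas phase, raises the barrier, counted from the complex of the two partners, by 4.1 kcal/mol.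

Now to where the step leads. The path ends with a reaction energy of -109.4 kcal/mol between the minima at the two ends of the path, in electronic energy at B3LYP-D3(BJ)/def2-SVP in the gas phase. The calculation also reaches a reaction energy of -112.4 kcal/mol between the minima at the two ends of the path, in electronic energy at ωB97M-V/def2-TZVP//B3LYP-D3(BJ)/def2-SVP in the gas phase. The blind forecast of -79.0 kcal/mol for the reaction energy in electronic energy between the minima at the two ends of the path at ωB97M-V/def2-TZVP//B3LYP-D3(BJ)/def2-SVP in the gas phase lies 33.4 kcal/mol over the calculated value.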